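Let us take this case slowly, and begin with what the forecaster had on the desk. It had the two structures, the list of bonds that change, the level and the medium, and the questions to answer. It had no energy, no length and no bond order from any calculation. You are in the same position for the next few minutes, so look at the drawing with me.

The starting molecule is `[H]/N=c1/c[n:3][cH:5]co1`, a ring of six atoms with one oxygen and one nitrogen in it and an imine group outside the ring. The product is `[NH-]C1=C[NH:3][C+:5]=CO1`. What has to happen between them? One hydrogen moves. C5-H5 breaks, and N3-H5 forms. N3 and C5 are bonded to each other, so the hydrogen hops to the direct neighbour, and the reacting atoms N3, C5 and H5 form a ring of three atoms at the transition state. In the product as drawn, C5 has a formal positive charge and the nitrogen outside the ring a formal negative one.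

How did the forecaster go on from there? The forecaster pictured a tight transition state of three centres, with the hydrogen bridging the two bonded ring atoms. It reasoned that the hydrogen would have to cross a narrow angle with no orbital alignment to help it, so the barrier should be very high. The forecaster thought the product would lie strongly above the reactant, since a strong bond to hydrogen and part of the ring conjugation would have to be given up. The forecaster judged that the imine group outside the ring would do little to bring the barrier down. From the costly product the forecaster inferred that the transition state should be late. The bond from carbon to hydrogen was therefore expected to be substantially stretched, and the new bond from nitrogen to hydrogen was expected to be already fairly short.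

Now the calculation, geometry first. Where does the hydrogen sit at the saddle point? The calculation gives N3-H5 at 1.18 Å and C5-H5 at 1.39 Å at the transition state. For scale, it gives C5-H5 measuring 1.09 Å at the reactant end of the path and N3-H5 measuring 1.02 Å at the product end of the path. The saddle point has a single imaginary frequency of 1914i cm-1, and the path has a single stage.

Lengths are one way to ask how far a bond has come; bond orders are another. A word on terms: by bond order is meant the Wiberg bond order in the IAO basis, by charge the IAO charge, at B3LYP-D3(BJ)/def2-SVP. The calculation finds an N3-H5 bond order of 0.48 at the transition state and a C5-H5 bond order of 0.37. Averaged over both, the two forming and breaking bonds have made 58% of their change in bond order on average.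

What about the charges on the three atoms? At the start the calculation gives C5 with a charge of -0.10 e at the reactant end of the path and H5 with a charge of 0.16 e. At the saddle point it gives C5 with a charge of -0.34 e at the transition state and H5 with a charge of 0.35 e.

Only now do you need an energy, and with it a convention: unless something else is named, an energy here is an electronic energy at ωB97M-V/def2-TZVP on geometries from B3LYP-D3(BJ)/def2-SVP in the gas phase, and a barrier is counted from the minimum at the reactant end of the path. How high is the climb? The calculation gives a barrier of 93.1 kcal/mol in electronic energy above the minimum at the reactant end of the path at ωB97M-V/def2-TZVP//B3LYP-D3(BJ)/def2-SVP in the gas phase. For the step as a whole it gives a reaction energy of 53.5 kcal/mol in electronic energy between the minima at the two ends of the path at ωB97M-V/def2-TZVP//B3LYP-D3(BJ)/def2-SVP in the gas phase.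

That leaves the guesses, one at a time. On the new bond to nitrogen: the blind forecast of 1.28 Å for N3-H5 at the transition state came out 0.10 Å too long, which counts as a hit. On the bond that carbon gives up: the forecast of 1.38 Å for C5-H5 came out 0.01 Å too short, which counts as a hit. On the place of the saddle point along the path: the blind forecast that the transition state would be late does not hold: the saddle point is central. On the energy: the blind forecast of 68.0 kcal/mol for the barrier in electronic energy above the minimum at the reactant end of the path at ωB97M-V/def2-TZVP//B3LYP-D3(BJ)/def2-SVP in the gas phase came out 25.1 kcal/mol too low.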